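`Clc1ccc([N:1]=[N+:4]=[N-:9])cc1.Clc1cccc([C:8]#[N:5])c1`

Take one azide, swap one group and keep everything else: the group on N1 is a 4-chlorophenyl ring in one reaction and an isopropyl group in the other. The two azides are `[N-]=[N+]=Nc1ccc(Cl)cc1` and `CC(C)N=[N+]=[N-]`, and both meet the same nitrile, `N#Cc1cccc(Cl)c1`. With labels on the reacting atoms, the 4-chlorophenyl case is drawn as `Clc1ccc([N:1]=[N+:4]=[N-:9])cc1.Clc1cccc([C:8]#[N:5])c1>>Clc1ccc(-[n:1]2[n:4][n:9][n:5][c:8]2-c2cccc(Cl)c2)cc1`. The azide ends N1 and N9 add across the cyano group, whose carbon is C8 and whose nitrogen is N5. N1-C8 forms and N9-N5 forms. The product, `Clc1ccc(-n2nnnc2-c2cccc(Cl)c2)cc1`, has a ring of five atoms.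

The swapped group stands directly on N1, an atom that gains a bond. N9, which gains the other new bond, lies at the opposite end of the azide, two bonds away from N1. Two plain questions come up. What does the swap do to the barrier, and which of the two new bonds shows a difference at the transition state?

For the energies, the level is ωB97M-V/def2-TZVP//B3LYP-D3(BJ)/def2-SVP in the gas phase, the energies are given in electronic energy and a barrier is counted from the separated molecules, unless something else is named. For this pair of azides, from the isopropyl member to the 4-chlorophenyl member the barrier in electronic energy above the separated molecules at ωB97M-V/def2-TZVP//B3LYP-D3(BJ)/def2-SVP in the gas phase goes up by 1.3 kcal/mol, from 24.3 kcal/mol to 25.6 kcal/mol.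

Now the transition states, one bond at a time. To follow the bonds, the bond orders are of Wiberg's kind, in the IAO basis, at B3LYP-D3(BJ)/def2-SVP. The group sits on N1. The bond to ask about next is N1-C8. The optimised structures have lengths of 1.95 Å for N1-C8 and 2.01 Å for N9-N5 at the transition state of the 4-chlorophenyl member, and lengths of 1.92 Å for N1-C8 and 2.12 Å for N9-N5 at the transition state of the isopropyl member. Set side by side, the two members are about the same in the N1-C8 distance and the mean share of their change in bond order that the two forming bonds have made, all at the transition state.

That leaves N9-N5, at the opposite end of the azide from the swapped group. Here N9-N5 at the transition state of the isopropyl member, 2.12 Å, is longer than that bond at the transition state of the 4-chlorophenyl member, 2.01 Å.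

How evenly do the two new bonds change in each case? The calculation finds that the synchronicity at the transition state of the isopropyl member, 0.89, is smaller than that at the transition state of the 4-chlorophenyl member, 0.99. Within one structure, N1-C8 and N9-N5 are about equally far along at the transition state of the 4-chlorophenyl member. And where on the path do these structures sit? The transition state is early in both members.

Where does each reaction end up once the ring has closed? Comparing the two sides, the reaction energy in electronic energy between the separate, relaxed molecules of the two sides at ωB97M-V/def2-TZVP//B3LYP-D3(BJ)/def2-SVP in the gas phase for the 4-chlorophenyl member, -30.5 kcal/mol, is higher than that for the isopropyl member, -34.3 kcal/mol.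

How do the barrier and the N9-N5 distance at the transition state go in this pair?

In this pair the lower barrier in electronic energy above the separated molecules at ωB97M-V/def2-TZVP//B3LYP-D3(BJ)/def2-SVP in the gas phase goes with the longer N9-N5 distance at the transition state.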